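Which bonds have to be broken in `O=[C:3]1[CH2:6][C@@:4](c2cccc(Cl)c2)(C(F)(F)F)[O:2]1>>O=[C:3]=[O:2].FC(F)(F)[C:4](c1cccc(Cl)c1)=[CH2:6]`? Two of them: C6-C3 and C4-O2. And which have to be made? Nothing joins two atoms that were apart; the change lies in two pairs that stay joined: C6-C4 rises to a double bond, and O2-C3 rises to a double bond. Those four bonds are the whole change you have to follow. The step drawn here, read from left to right, is a loss of carbon dioxide from a beta-lactone ([2+2] cycloreversion to an alkene).

Now take the structures apart, atom by atom. What is the reactant? It is a beta-lactone, a four-membered ring that contains an ester group. Walk round that ring from the oxygen: O2 is bonded to C3, C3 to C6, C6 to C4, and C4 back to O2. C3 is the carbonyl carbon, and it carries a double bond to an oxygen outside the ring, an oxygen that has no label here. O2 is the ring oxygen, with single bonds to C3 and C4. C6 is a methylene carbon: it carries two hydrogens and has no other substituent.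

Where do the substituents sit, then? You find them all on C4. It carries a trifluoromethyl group and a chlorophenyl group, with the chlorine meta to the point of attachment. With O2 and C6, that gives C4 four different neighbours, so C4 is a stereocentre as drawn.

What comes out at the right-hand side? Cut C6-C3 and C4-O2, and you are left with two fragments. One holds C3, O2 and the carbonyl oxygen: this is carbon dioxide, with C3 double-bonded to both oxygens. The other holds C4 and C6: this is the alkene, with a methylene end at C6. C4 still bears the trifluoromethyl group and the chlorophenyl group, and it now has three neighbours, so the stereocentre is gone. Both substituents stay on the same alkene carbon, and neither group has a bond that changes in this step.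

So here is your question for the path: how far have the two breaking bonds come at the saddle point, and where does this step stand among its like?

At B3LYP-D3(BJ)/def2-SVP in the gas phase: electronic energies, counted from the minimum at the reactant end of the path; a bond's progress is the share made of its change in Wiberg bond order between the path's two ends. The barrier comes to 38.5 kcal/mol, the reaction energy to -14.5 kcal/mol. The saddle point has C6-C3 at 1.73 Å (bond order 0.62) and C4-O2 at 2.22 Å (bond order 0.16). 59%: so far, on the mean, the two breaking bonds have come at the saddle point; over 142 steps of the class, computed alike, the median is 59%, and the middle eight tenths run from 57% to 60%: this step lies at that median. Cut in two at their median reaction energy, -14.7 kcal/mol, these steps stand so: the more downhill half has its saddle points at a median of 59%, the other half at 59%: within a point of each other: in this class the two halves do not part; this step is of the less downhill half. Its class beside two others computed alike, in the order of their median reaction energies; each gives that median and the median of how far the bonds have come at the saddle points: 120 steps of the kind an epoxidation of an alkene by a peracid (the Prilezhaev reaction): -52.6 kcal/mol, 28%; this step's own class, 142 steps: -14.7 kcal/mol, 59%; 42 steps of the kind a Chugaev elimination: +2.6 kcal/mol, 45%. Over the steps of this step's class the bond in C6-C3's place is the further along at the saddle point in 0 of every 100, the one in C4-O2's place in 98; in 2 the two are level or no call can be made; in this step C4-O2 is the further along. On a next step of this step's class allow for 2 points to either side of the class's median: eight of ten or more of its steps lie within that. On the same geometries the more reliable ωB97M-V/def2-TZVP gives this step a barrier of 46.5 kcal/mol.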